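A: On seeing the structures, the forecaster thought of two hydrogens leaving as a pair. The starting oxime is `ON=C1CCC1`, and with labels it reads `C1C[CH2:3][C:4]1=[N:2][OH:1]`.

B: Which atoms take part?

A: H3 sits on C3, the ring carbon next to C4. H1 sits on O1, and O1 is joined to N2. Counting H1, O1, N2, C4, C3 and H3 gives a ring of six reacting atoms.

B: And what has to change as drawn?

A: H1-H3 forms. C3-H3 breaks, and O1-H1 breaks. C4-C3 rises to a double bond, N2-C4 drops to a single bond, and O1-N2 rises to a double bond. The products are `[H][H]` and `O=NC1=CCC1`.

B: How did the forecaster get from there to a barrier?

A: The forecaster reasoned that two strong bonds to hydrogen must be given up. It thought that the new bond between the hydrogens and the shift of the double bonds would pay back only part of that. The forecaster argued that the saturated ring carbon next to C3 would give no help to the developing double bond. It therefore expected a high barrier for the loss of hydrogen.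

B: And the position of the transition state?

A: The forecaster judged that the four-membered ring with a double bond and a nitroso group should be a costly product. It reasoned that this cost should push the transition state toward the product side. Both breaking bonds were expected to be stretched, and the new bond between the hydrogens was expected to be short already.

B: Did it treat the two breaking bonds alike?

A: The forecaster expected the bond from carbon to hydrogen to stretch further. It reasoned that the bond from oxygen to hydrogen starts out shorter, and it thought that the hydroxyl hydrogen would be the more mobile one.

B: Then the geometry. Where do these bonds start?

A: The calculation gives C3-H3 measuring 1.10 Å at the reactant end of the path and O1-H1 measuring 0.98 Å.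

B: And at the saddle point?

A: There the calculation gives H1-H3 at 0.88 Å and C3-H3 at 1.79 Å and O1-H1 at 1.48 Å at the transition state. For reference, free hydrogen appears with H1-H3 measuring 0.76 Å at the product end of the path.

B: Lengths are one gauge. What about bond orders?

A: A word on terms: by bond order is meant the Wiberg bond order in the IAO basis, by charge the IAO charge, at B3LYP-D3(BJ)/def2-SVP. The calculation finds H1-H3 with a bond order of 0.63 at the transition state. On the two breaking bonds, the bond order of C3-H3 at the transition state, 0.25, and that of O1-H1, 0.28, are about the same.

B: The skeleton?

A: It shows C4-C3 with a bond order of 1.40 at the transition state, N2-C4 with a bond order of 1.41 and O1-N2 with a bond order of 1.47.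

B: How far along is the whole event?

A: By the calculation, on average the three forming and breaking bonds stand at 69% of their change in bond order. It also gives a synchronicity of 0.96 at the transition state, and the path has a single stage.

B: Do the hydrogens differ in charge?

A: At the outset the calculation puts 0.14 e on H3 at the reactant end of the path and 0.32 e on H1. At the saddle point it puts -0.04 e on H3 at the transition state and 0.11 e on H1.

B: Now the energies. On what footing?

A: For the energies, what follows is electronic energy at ωB97M-V/def2-TZVP on geometries from B3LYP-D3(BJ)/def2-SVP in the gas phase wherever nothing else is named, with each barrier counted from the minimum at the reactant end of the path. The calculation gives a reaction energy of 53.0 kcal/mol in electronic energy between the minima at the two ends of the path at ωB97M-V/def2-TZVP//B3LYP-D3(BJ)/def2-SVP in the gas phase.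

B: And the climb?

A: According to the calculation, the same saddle point gives a barrier in electronic energy above the minimum at the reactant end of the path in the gas phase of 68.1 kcal/mol at B3LYP-D3(BJ)/def2-SVP, 77.3 kcal/mol at M06-2X/def2-TZVP and 75.8 kcal/mol at ωB97M-V/def2-TZVP.

B: Then take the guesses one at a time. The position?

A: On that point, the blind forecast that the transition state would be late holds: the transition state is late.

B: The bond from C3?

A: For this length, the blind forecast of 1.45 Å for C3-H3 at the transition state came out 0.34 Å too short.

B: The bond from O1?

A: For that one, the forecast of 1.30 Å for O1-H1 came out 0.18 Å too short.

B: And the barrier?

A: Finally, the blind forecast of 70.0 kcal/mol for the barrier in electronic energy above the minimum at the reactant end of the path at ωB97M-V/def2-TZVP//B3LYP-D3(BJ)/def2-SVP in the gas phase came out 5.8 kcal/mol too low.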